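The reactant `[H]/N=[CH:5]\[CH:9]=[C:7](\CN)[O:2]C` is a chain in which an imine carbon, C5, is joined to the alkene carbon C9, and C9 is doubly bonded to C7. C5 carries a hydrogen and the imine nitrogen. C7 bears two groups: an aminomethyl group and the methoxy oxygen O2. The products are `[H]/N=[CH:5]\[O:2]C`, where O2 now sits on C5, and `NC[C:7]#[CH:9]`, where C7 and C9 are joined by a triple bond and the aminomethyl group remains on C7. Reading the two sides against each other, C5-O2 forms, C9-C5 breaks and C7-O2 breaks, while the drawn double bond between C7 and C9 becomes a triple bond. The reacting atoms C5, C9, C7 and O2 form a ring of four atoms at the transition state, and no further molecule takes part.

From the structures alone, a forecaster reasoned that the methoxy oxygen could bind to C5 through a lone pair while the imine nitrogen would take up electron density. It reasoned that the aminomethyl group would remain a spectator. Against these aids the forecaster thought of the cost of giving up the conjugated chain and of cutting a carbon-carbon single bond, so it expected the barrier of a thermal four-centre shift. On the sequence, the forecaster argued that the bond from oxygen to C7 would be the weaker and more polar one, so that it should loosen ahead of the carbon-carbon bond. The forecaster assumed an energetically costly fragmentation in which the alkyne should be close to complete before the halves part, so the transition state was expected to be late. No intermediate was expected, only one ascent and one descent.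

Two conventions are needed to follow the path: energies are given in electronic energy at B3LYP-D3(BJ)/def2-SVP in the gas phase, unless something else is named, and a barrier is counted from the minimum at the reactant end of the path, and by bond order is meant the Wiberg bond order in the IAO basis, by charge the IAO charge. The things to watch on the reactant side are the distance between O2 and C5 and the two bonds C9-C5 and C7-O2: 25% into the stretch of the path in which the bonds change, the electronic energy at B3LYP-D3(BJ)/def2-SVP in the gas phase stands at 16.9 kcal/mol above the minimum at the reactant end of the path; C5-O2 is 2.46 Å long (bond order 0.02), C9-C5 is 1.51 Å long (1.00), C7-O2 is 1.38 Å long (0.99). The next question is where the top of the path lies, and here the transition state comes at 76% of the stretch of the path in which the bonds change. At that top, the contrast to look at is between the two breaking bonds: at the transition state, C9-C5 is less advanced than C7-O2. The height of this point comes out as a 93.3 kcal/mol barrier in electronic energy above the minimum at the reactant end of the path at B3LYP-D3(BJ)/def2-SVP in the gas phase. A single-point energy on the same geometry yields a 93.6 kcal/mol barrier in electronic energy above the minimum at the reactant end of the path at ωB97M-V/def2-TZVP//B3LYP-D3(BJ)/def2-SVP in the gas phase. Concerning this height, the blind forecast of 48.0 kcal/mol for the barrier in electronic energy above the minimum at the reactant end of the path at B3LYP-D3(BJ)/def2-SVP in the gas phase lies 45.3 kcal/mol under the calculated value. Beyond the top, what remains to be seen is whether O2 has settled on C5 and how far apart the fragments stand: 98% into the stretch of the path in which the bonds change, the electronic energy at B3LYP-D3(BJ)/def2-SVP in the gas phase stands at 63.8 kcal/mol above the minimum at the reactant end of the path; C5-O2 is 1.39 Å long (bond order 0.97), C9-C5 is 2.25 Å long (0.08), C7-O2 is 2.30 Å long (0.02). As to the place of the saddle point, the blind forecast that the transition state would be late does not hold: judged by how far the bond changes have come, the transition state is central. The forecast that C7-O2 would change before C9-C5 along the path has the numbers leaning in its favour: they put C7-O2 ahead, though not by enough on every measure for a firm call. On the profile as a whole: the forecast that the path would run in one stage holds: the path has a single stage.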